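`C1[C@H:5]([CH3:8])[C@@H:9]1[C:7]#[N:1]`

Let us put the bonds on the board. C8-N1 forms and C5-H8 forms; C8-H8 breaks and C5-C9 breaks. We start from `C1[C@H:5]([CH3:8])[C@@H:9]1[C:7]#[N:1]`, a three-membered carbon ring that carries a methyl group on C5 and a cyano group on C9. The methyl carbon is C8, and H8 is one of its hydrogens. We end at `C1[CH2:5][CH2:8][N:1]=[C:7]=[CH:9]1`, where C8 is bonded to the nitrogen N1 and the former H8 stands on C5.

We read the rest off the drawings. C7-N1 is drawn triple on the left and double on the right. C9-C7 is drawn single on the left and double on the right, so C7 ends up between two double bonds. With C5-C9 gone, the small ring is opened, and with C8-N1 made, a new ring that holds the nitrogen is closed in the product as drawn. At the saddle point the reacting atoms form a ring of six atoms.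

So one hydrogen changes its carbon, one ring bond is given up, and a nitrogen takes a new carbon partner, all in the same step. What does such a step cost? And how does the answer depend on the level at which we ask?

We need a convention for the energies: what follows is electronic energy at B3LYP-D3(BJ)/def2-SVP in the gas phase wherever nothing else is named, with each barrier counted from the minimum at the reactant end of the path. The geometries come from this level, and every other level is a single point on those structures.

We take the geometry's own level and its two companions side by side: with the saddle point and the minima on both sides kept as optimised at B3LYP-D3(BJ)/def2-SVP, the barrier in electronic energy above the minimum at the reactant end of the path in the gas phase comes to 79.2 kcal/mol at B3LYP-D3(BJ)/def2-SVP, 80.4 kcal/mol at B3LYP/def2-SVP and 84.5 kcal/mol at ωB97M-V/def2-TZVP.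

Next we ask about the dispersion term within the pair that shares a basis set. Here the calculation finds that at B3LYP-D3(BJ)/def2-SVP, in electronic energy, the D3(BJ) dispersion term lowers the barrier, counted from the minimum at the reactant end of the path, by 1.2 kcal/mol.

Then we turn to the remaining level, and in electronic energy in the gas phase, the change from B3LYP-D3(BJ)/def2-SVP to ωB97M-V/def2-TZVP//B3LYP-D3(BJ)/def2-SVP raises the barrier, counted from the minimum at the reactant end of the path, by 5.4 kcal/mol.

Where does the product end lie against the reactant end? For the geometry's own level we write down a reaction energy in electronic energy between the minima at the two ends of the path at B3LYP-D3(BJ)/def2-SVP in the gas phase that comes to 35.6 kcal/mol. With the dispersion term left out we have a reaction energy in electronic energy between the minima at the two ends of the path at B3LYP/def2-SVP//B3LYP-D3(BJ)/def2-SVP in the gas phase that comes to 36.9 kcal/mol. The remaining single point yields a reaction energy in electronic energy between the minima at the two ends of the path at ωB97M-V/def2-TZVP//B3LYP-D3(BJ)/def2-SVP in the gas phase that comes to 38.5 kcal/mol.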